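The bonds to be made and broken are set out in this drawing: `CCC[C:7]1([C:9](=O)[N:5]=[N+:4]=[N-:6])CC1>>CCC[C:7]1([N:5]=[C:9]=O)CC1.[N:4]#[N:6]`. C7-N5 forms, C7-C9 breaks and N5-N4 breaks. As drawn, from left to right, this step is a Curtius rearrangement.

The left side is one molecule, an acyl azide. Its carbonyl carbon, C9, is bonded to C7, and the azide chain runs from C9 through N5 and N4 to N6. The chain carries a formal plus charge on N4 and a formal minus charge on N6. C7 is a quaternary carbon of a cyclopropane ring, and a propyl chain also stands on it. The right side is two molecules. One is an isocyanate, with the chain of N5, C9 and oxygen attached to C7 through N5. The other is dinitrogen, made up of N4 and N6, and neither of those atoms bears a formal charge on this side.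

The new bond joins C7, the quaternary ring carbon, to nitrogen, and C7 gives up its carbonyl carbon as a partner. The link between N5 and N4 is the one that joined the two molecules of the right side. As drawn, C9-N5 rises to a double bond, and N4-N6 goes from a double bond to a triple bond.

The level is B3LYP-D3(BJ)/def2-SVP in the gas phase, for geometries and harmonic frequencies too; throughout this class one molecule becomes two; the two reaction energies told here are taken between the separate, relaxed molecules of the two sides, as the product side's energy less the reactant side's; 298.15 K, every species an ideal gas at 1 atm. The electronic reaction energy of this step, -41.7 kcal/mol, becomes -54.5 kcal/mol in free energy: the correction amounts to -12.8 kcal/mol. One molecule ends as two, so vibration has turned into free motion: the entropy term alone comes to -11.1 kcal/mol; zero-point energy and thermal enthalpy make up the other -1.7 kcal/mol of the correction. Whatever the class, over 8,144 computed steps in which one molecule becomes two, the largest with 24 non-hydrogen atoms, the median of the corrections is -15.1 kcal/mol and four in five fall between -17.1 kcal/mol and -13.3 kcal/mol; for a step whose class is not counted, that gives: electronic reaction energy less 15.1 kcal/mol, margin 2.0 kcal/mol. The margin is too narrow for some kinds of splitting, though, which take off about 18 kcal/mol. The 224 steps counted for this class have their median correction at -12.7 kcal/mol, and four in five of the corrections lie between -13.3 kcal/mol and -12.0 kcal/mol; this step's own correction lies inside that range. The reaction energy in free energy of a further step of this class is estimated by its electronic reaction energy less 12.7 kcal/mol, the margin being 0.7 kcal/mol (how far that range reaches from its median); both margins are on the correction between the two kinds of energy, neither on the level's own error. Worked on this step, the rule by the count of molecules gives -56.8 kcal/mol; computed: -54.5 kcal/mol; 2.3 kcal/mol apart, outside the count's margin of 2.0 kcal/mol. Worked with the class's median, -41.7 kcal/mol less 12.7 kcal/mol comes to -54.4 kcal/mol, 0.1 kcal/mol from the computed -54.5 kcal/mol, inside the class's margin of 0.7 kcal/mol; of the two the class's rule lands nearer. On the same geometries the more reliable ωB97M-V/def2-TZVP gives this step an electronic reaction energy of -50.4 kcal/mol.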